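Drawn as `C[SiH2:2][CH2:4][C@H:1](c1ccoc1)[F:7]>>C[SiH2:2][F:7].c1cc([CH:1]=[CH2:4])co1`, the 3-furyl member has F7 and a five-membered oxygen ring on C1, while the neighbouring methylene C4 bears Si2, which also holds a methyl group. The 3-(trifluoromethyl)phenyl member, `C[SiH2:2][CH2:4][C@H:1](c1cccc(C(F)(F)F)c1)[F:7]`, differs in one group: the ring on C1. That ring therefore stands directly on a reacting atom. Three drawn bonds change: Si2-F7 forms, Si2-C4 breaks and C1-F7 breaks. C4-C1 rises to a double bond, and silicon leaves with the fluorine in a separate molecule.

From the structures, the forecaster reasoned that C1 would carry partial positive charge at the saddle point. The forecaster assumed that the silicon would help both members equally. It argued that the difference would come from the ring on C1 alone. The forecaster judged that the 3-furyl ring would push density toward C1 through its pi system. The trifluoromethyl group was expected to draw density from its ring and leave the charge less well accommodated. The forecaster reasoned that the gas phase would leave the charge separation unmasked. It expected the 3-furyl member to have the lower barrier, and it guessed a figure for the gap.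

Unless something else is named, barriers are counted from the reactant at its lowest located minimum and given in electronic energy, in the gas phase, at ωB97M-V/def2-TZVP//B3LYP-D3(BJ)/def2-SVP. On the direction of the effect, the blind forecast that the 3-furyl member would have the lower barrier holds: the barrier in electronic energy above the reactant at its lowest located minimum at ωB97M-V/def2-TZVP//B3LYP-D3(BJ)/def2-SVP in the gas phase for the 3-(trifluoromethyl)phenyl member, 33.7 kcal/mol, is higher than that for the 3-furyl member, 30.6 kcal/mol. The size of the gap comes next: the blind forecast of 4.0 kcal/mol for the gap by which the 3-furyl member would lie below the other, both barriers taken in electronic energy above the reactant at its lowest located minimum at ωB97M-V/def2-TZVP//B3LYP-D3(BJ)/def2-SVP in the gas phase, came out 0.9 kcal/mol too large, which counts as a hit. In the calculation, the barrier in electronic energy above the reactant at its lowest located minimum at ωB97M-V/def2-TZVP//B3LYP-D3(BJ)/def2-SVP in the gas phase of the 3-(trifluoromethyl)phenyl member lies 3.1 kcal/mol above that of the 3-furyl member.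

By bond order is meant the Wiberg bond order in the IAO basis, by charge the IAO charge, at B3LYP-D3(BJ)/def2-SVP. The varied group stands on C1. The bond to ask about next is C1-F7, set against Si2-C4. At the transition state of the 3-furyl member, C1-F7 is further along than Si2-C4, and C1-F7 is further along than Si2-C4 at the transition state of the 3-(trifluoromethyl)phenyl member. Turning to the forming bond, at the transition state of the 3-furyl member, Si2-F7 is further along than Si2-C4. On the path as a whole, the transition state is central in both members. Several measures at the saddle point can be set side by side: the two members are about the same in the mean share of their change in bond order that the three forming and breaking bonds have made, the charge on Si2, the charge on C4, the charge on C1 and the synchronicity, all at the transition state. The atom that moves from carbon to silicon carries -0.51 e on F7 at the transition state of the 3-furyl member, against -0.49 e on F7 at the transition state of the 3-(trifluoromethyl)phenyl member.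

At the end of the step, the reaction energy in electronic energy between the separate, relaxed molecules of the two sides at ωB97M-V/def2-TZVP//B3LYP-D3(BJ)/def2-SVP in the gas phase for the 3-(trifluoromethyl)phenyl member, -16.1 kcal/mol, is higher than that for the 3-furyl member, -17.3 kcal/mol. A second pair of barriers closes the comparison: the barrier in electronic energy above the reactant at its lowest located minimum at B3LYP-D3(BJ)/def2-SVP in the gas phase for the 3-(trifluoromethyl)phenyl member, 34.4 kcal/mol, is higher than that for the 3-furyl member, 31.4 kcal/mol.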